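Look at the reactant, `[H]/N=[C:4](\[C:9](N)=[CH:2]/C)[CH2:7][NH2:3]`, before anything else. C4 is an imine carbon, and it carries two carbon neighbours. One is the methylene C7, which bears the amino nitrogen N3 and with it H3. The other is C9, which holds an amino group of its own and is double-bonded to C2, and C2 in turn carries a methyl group. What has to happen to reach `[NH:3]=[CH2:7]` and `C[CH2:2][C:9](N)=[C:4]=N`? Follow the atoms round. H3 leaves the nitrogen, so N3-H3 breaks, and it arrives on carbon, so C2-H3 forms. The link between the methylene and the imine carbon, C7-C4, breaks, and that is what releases the small fragment. In that fragment C7-N3 rises to a double bond. In the other one C4-C9 rises to a double bond, while C9-C2 drops to a single bond.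

Now count the atoms you have just walked through: H3, N3, C7, C4, C9, C2. At the saddle point these reacting atoms form a ring of six.

What remains open? How high is the barrier for passing the hydrogen across while the carbon-carbon bond is given up? What does the reaction energy come to? And how does the answer depend on the level at which you ask? You need a convention before any value appears: energies are given in electronic energy at B3LYP-D3(BJ)/def2-SVP in the gas phase, unless something else is named, and a barrier is counted from the minimum at the reactant end of the path. The saddle point and the minima on both sides were optimised at that level, and the other levels are single points on those structures.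

Take the geometry's own level to begin with. For the reaction energy the calculation finds a reaction energy in electronic energy between the minima at the two ends of the path at B3LYP-D3(BJ)/def2-SVP in the gas phase that comes to 31.7 kcal/mol. Now turn to the two other levels. The second level yields a reaction energy in electronic energy between the minima at the two ends of the path at M06-2X/def2-TZVP//B3LYP-D3(BJ)/def2-SVP in the gas phase that comes to 33.1 kcal/mol. For the barrier, going from B3LYP-D3(BJ)/def2-SVP to M06-2X/def2-TZVP//B3LYP-D3(BJ)/def2-SVP, in electronic energy in the gas phase, raises the barrier, counted from the minimum at the reactant end of the path, by 5.9 kcal/mol. Then comes the third level, with a reaction energy in electronic energy between the minima at the two ends of the path at ωB97M-V/def2-TZVP//B3LYP-D3(BJ)/def2-SVP in the gas phase that comes to 32.8 kcal/mol. Here, going from B3LYP-D3(BJ)/def2-SVP to ωB97M-V/def2-TZVP//B3LYP-D3(BJ)/def2-SVP, in electronic energy in the gas phase, raises the barrier, counted from the minimum at the reactant end of the path, by 6.5 kcal/mol. And the barriers themselves, set side by side? With the saddle point and the minima on both sides kept as optimised at B3LYP-D3(BJ)/def2-SVP, the barrier in electronic energy above the minimum at the reactant end of the path in the gas phase comes to 55.0 kcal/mol at B3LYP-D3(BJ)/def2-SVP, 60.8 kcal/mol at M06-2X/def2-TZVP and 61.5 kcal/mol at ωB97M-V/def2-TZVP.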